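`CC[N+:6](=[CH2:4])[O-:5].COC[N:3]=[CH2:8]`

Bonds to make: C4-N3 and O5-C8. Bonds that lose their double-bond status: C4-N6 drops to a single bond, and N3-C8 drops to a single bond. Nothing is drawn as broken outright.

As drawn, the reaction is `CC[N+:6](=[CH2:4])[O-:5].COC[N:3]=[CH2:8]>>CC[N:6]1[CH2:4][N:3](COC)[CH2:8][O:5]1`.

The step drawn here, read from left to right, is a 1,3-dipolar cycloaddition of a nitrone to an imine.

Left partner: the nitrone `CC[N+:6](=[CH2:4])[O-:5]`. Its N6 carries the ethyl group and the formal positive charge, is double-bonded to the methylene carbon C4, and is single-bonded to O5, which carries the formal negative charge. So the three atoms C4, N6 and O5 make up the dipole, with N6 as the middle atom. Right partner: the imine `COC[N:3]=[CH2:8]`. Its N3 carries the methoxymethyl group and is double-bonded to the methylene carbon C8. The pairing in the drawing: C4 goes to N3, O5 goes to C8. Three atoms from the nitrone and two from the imine make a ring of five, so the product is `CC[N:6]1[CH2:4][N:3](COC)[CH2:8][O:5]1`, with the ring running N6, C4, N3, C8, O5 and back to N6. C4 now sits between two nitrogens, C8 sits between N3 and O5, and neither formal charge remains. The ethyl and methoxymethyl groups stay on N6 and N3. C4 and C8 each keep both hydrogens, and the product holds every atom of the two partners.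

Two things to settle along the path, each at its place. Conventions for these notes: unless something else is named, barriers are counted from the complex of the two partners and given in electronic energy, in the gas phase, at B3LYP-D3(BJ)/def2-SVP. Alongside that, bond orders are Wiberg bond orders in the IAO basis and charges are IAO charges.

The transition state in the calculation is exo, and its reacting atoms form a ring of five atoms.

Watch the pair C4-N3 and O5-C8: the point at 3% of the stretch of the path in which the bonds change has an electronic energy at B3LYP-D3(BJ)/def2-SVP in the gas phase of 3.4 kcal/mol above the complex of the two partners, with 2.81 Å for C4-N3 (bond order 0.04), 2.51 Å for O5-C8 (0.07).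

Where does the transition state lie? The transition state comes at 60% of the stretch of the path in which the bonds change. Judged by how far the bond changes have come at the transition state, 44% on average (under 40% early, over 60% late), the transition state is central; the per cent of the stretch says where it lies on the way, which is another measure.

How high is it? The calculation gives a barrier of 15.3 kcal/mol above the complex of the two partners, in electronic energy at B3LYP-D3(BJ)/def2-SVP in the gas phase. Right beside it stands a barrier of 15.6 kcal/mol above the complex of the two partners, in electronic energy at ωB97M-V/def2-TZVP//B3LYP-D3(BJ)/def2-SVP in the gas phase.

Do C4-N3 and O5-C8 change together, or one after the other? Along the path O5-C8 and C4-N3 change together. O5-C8 and C4-N3 are about equally far along at the transition state. Bond by bond, C4-N3 is half changed at 65% of the stretch of the path in which the bonds change, and O5-C8 is half changed at 62% of that stretch. The path runs in one stage.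

Back to C4-N3 and O5-C8 once more: the point at 97% of the stretch of the path in which the bonds change has an electronic energy at B3LYP-D3(BJ)/def2-SVP in the gas phase of 10.3 kcal/mol below the complex of the two partners, with 1.59 Å for C4-N3 (bond order 0.90), 1.52 Å for O5-C8 (0.89).

The path goes on beyond the point at 97% of that stretch: the energy there is still 6.2 kcal/mol above the minimum at the product end of the path. The step has a reaction energy of -16.5 kcal/mol between the minima at the two ends of the path, in electronic energy at B3LYP-D3(BJ)/def2-SVP in the gas phase.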